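What could the forecaster see? It saw the structures and the bonds that change, and it saw no number from the calculation. The step in front of it was this: `COC(=O)[c:9]1o[cH:7][cH:4][cH:5]1.CC/[CH:8]=[N:3]/C>>CC[C@@H:8]1[C@@H:7]2O[C@@:9](C(=O)OC)([CH:5]=[CH:4]2)[N:3]1C`. As drawn, from left to right, this step is a hetero-Diels-Alder reaction of a diene with a heterodienophile. Partner A is `COC(=O)[c:9]1[cH:5][cH:4][cH:7]o1`, which bears C4, C5, C7 and C9, and partner B is `CC/[CH:8]=[N:3]/C`, which bears N3 and C8.

What can anyone read off these drawings? The five-membered ring of partner A holds one oxygen between C7 and C9. C9 carries the ester group and C7 carries one hydrogen. In partner B, C8 carries the ethyl group and N3 the methyl group. C7-C8 and C9-N3 form, and the ring oxygen ends up as a bridge between C7 and C9. C4-C5 rises to a double bond, while C7-C4, C5-C9 and C8-N3 each drop to a single bond. The reacting atoms form a ring of six atoms in this exo transition state.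

From the drawings alone, what should be expected? The forecaster reasoned that C9 would be the harder end to reach, because the ester group would stand there and the centre would become quaternary. It thought C7, with no substituent, would meet C8 more easily. It expected C7-C8 to be the more advanced bond and C9-N3 to be noticeably longer, since a carbon-nitrogen bond should trail a carbon-carbon bond in such an addition. The forecaster judged that the cost would come mainly from giving up the stabilisation of the furan ring and from an imine with no strongly activating group on nitrogen. Both costs should show up in the barrier. The forecaster pictured both forming bonds as still long and the ring as still close to planar. It concluded that the transition state would stand near the middle of the path.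

Does the path pass through an intermediate, or over a single saddle? The path runs in one stage. How high is that saddle? The terms come first: unless something else is named, barriers are counted from the separated molecules and given in electronic energy with zero-point energy, in the gas phase, at ωB97X-D/def2-TZVP//B3LYP-D3(BJ)/def2-SVP. The calculation gives a 32.7 kcal/mol barrier above the separated molecules, in electronic energy with zero-point energy at ωB97X-D/def2-TZVP//B3LYP-D3(BJ)/def2-SVP in the gas phase. The blind forecast of 30.0 kcal/mol for the barrier in electronic energy with zero-point energy above the separated molecules at ωB97X-D/def2-TZVP//B3LYP-D3(BJ)/def2-SVP in the gas phase turned out 2.7 kcal/mol too low. And the product side? The step carries an 8.0 kcal/mol reaction energy between the separate, relaxed molecules of the two sides, in electronic energy with zero-point energy at ωB97X-D/def2-TZVP//B3LYP-D3(BJ)/def2-SVP in the gas phase. Which pairing of frontier orbitals stands closest? The gap from the HOMO of partner B to the LUMO of partner A at B3LYP-D3(BJ)/def2-SVP, 5.4 eV, is smaller than the gap from the HOMO of partner A to the LUMO of partner B at B3LYP-D3(BJ)/def2-SVP, 6.8 eV.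

Now the geometry of the saddle. The optimised structure has C7-C8 at 1.92 Å at the transition state. The forecast of 2.15 Å for C7-C8 turned out 0.23 Å too long. The other forming bond comes out with C9-N3 at 2.08 Å. The forecast of 2.40 Å for C9-N3 turned out 0.32 Å too long. How far is that from the finished bonds? The computed product has C7-C8 at 1.57 Å at the product end of the path and C9-N3 at 1.50 Å.

Length is one measure, and bonding needs another. By bond order is meant the Wiberg bond order in the IAO basis, by charge the IAO charge, at B3LYP-D3(BJ)/def2-SVP. The forming bonds show C7-C8 with a bond order of 0.55 at the transition state and C9-N3 with a bond order of 0.39. C7-C8 stands at 59% of its change in bond order, and C9-N3 stands at 42% of its change in bond order. Inside the old ring the saddle has C4-C5 with a bond order of 1.60, C7-C4 with a bond order of 1.22 and C5-C9 with a bond order of 1.23. The old double bond of partner B appears as C8-N3 with a bond order of 1.36. Where, then, does the saddle stand along the path? The two forming bonds have made 50% of their change in bond order on average, with a synchronicity of 0.83 at the transition state. The blind forecast that the transition state would be central holds: this is a central transition state.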